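`CC[C:9](=[O:7])[C:3]1=[C:8]([CH3:4])CCCC1`

Student: How does H4 get from the methyl carbon C4 over to O7, and how high is the barrier on the way?

Tutor: Start with the bonds that have to be made and broken in `CC[C:9](=[O:7])[C:3]1=[C:8]([CH3:4])CCCC1>>CC/[C:9]([OH:7])=[C:3]1\CCCC[C:8]1=[CH2:4]`: H4-O7 forms and H4-C4 breaks. Let us read the drawing slowly, one side at a time. On the left, C3 and C8 are neighbours in a six-membered carbon ring, joined by a double bond. C3 also carries the carbonyl carbon C9, which holds O7 by a double bond and bears an ethyl group. C8 carries C4, the methyl carbon, and H4 is one of the three hydrogens on C4. On the right, the former H4 is bonded to O7, and the double bonds stand elsewhere. C4-C8 rises to a double bond, C3-C9 rises to a double bond, C8-C3 drops to a single bond and C9-O7 drops to a single bond. Write out the chain C4, C8, C3, C9, O7 and you can trace all of this along it, with H4 going from one end of the chain to the other. The ring stays six-membered on both sides, and its other four carbons stand as drawn.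

As drawn, from left to right, this step is a [1,5] sigmatropic shift of hydrogen from a methyl group, cis to the carbonyl group, to the oxygen of an enone or enal, giving a dienol.

The drawing gives the two ends and nothing between them, so the energies and distances have to come from the calculation. A word on convention: the setting, unless another is named: electronic energy, B3LYP-D3(BJ)/def2-SVP, the gas phase, with a barrier measured from the minimum at the reactant end of the path. For the bonds, bond orders are Wiberg bond orders in the IAO basis.

Take H4 and its distances to C4 and O7: once 4% of the stretch of the path in which the bonds change lies behind, the electronic energy at B3LYP-D3(BJ)/def2-SVP in the gas phase has come to 8.4 kcal/mol above the minimum at the reactant end of the path; H4-O7 measures 1.80 Å (bond order 0.05), H4-C4 measures 1.10 Å (0.88).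

Where on the way does the transition state lie? 45% of the stretch of the path in which the bonds change lies before the transition state.

How high is that transition state? The calculation finds a barrier of 28.2 kcal/mol at B3LYP-D3(BJ)/def2-SVP in the gas phase, in electronic energy, above the minimum at the reactant end of the path. Beside it stands a barrier of 31.2 kcal/mol at ωB97M-V/def2-TZVP//B3LYP-D3(BJ)/def2-SVP in the gas phase, in electronic energy, above the minimum at the reactant end of the path.

How far have the bond changes come there? Judged by how far the bond changes have come at the transition state, 57% on average (under 40% early, over 60% late), the transition state is central; the per cent of the stretch says where it lies on the way, which is another measure. Along the path the bonds change in one stage.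

Now look again at H4, with C4 on one side and O7 on the other: once 51% of the stretch of the path in which the bonds change lies behind, the electronic energy at B3LYP-D3(BJ)/def2-SVP in the gas phase has come to 27.3 kcal/mol above the minimum at the reactant end of the path; H4-O7 measures 1.11 Å (bond order 0.55), H4-C4 measures 1.51 Å (0.29).

In the calculation, the path goes on beyond the point at 51% of that stretch: the energy there is still 10.4 kcal/mol above the minimum at the product end of the path. From enone to dienol the calculation gives a reaction energy of 16.9 kcal/mol at B3LYP-D3(BJ)/def2-SVP in the gas phase, in electronic energy, between the minima at the two ends of the path.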